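A: Here is the step as drawn: `C[N+:3](=[CH2:9])[CH-:8]/[CH:1]=[C:6](/Oc1ccccc1)[CH3:2]>>C[N:3]([CH3:9])/[CH:8]=[CH:1]\[C:6](Oc1ccccc1)=[CH2:2]`. C6 carries the phenoxy group and the methyl carbon C2, and H2 is one of the hydrogens on C2. N3 carries a methyl group, the methylene carbon C9 and the carbon C8. The drawing puts a formal plus on N3 and a formal minus on C8.

B: What has to change between the two sides?

A: H2 moves from C2 to C9: the H2-C9 bond forms and the H2-C2 bond breaks. As drawn, C2-C6 rises to a double bond and C1-C8 rises to a double bond, while C6-C1 drops to a single bond and N3-C9 drops to a single bond. The product carries no formal charges.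

A: The step drawn here, read from left to right, is a [1,6] shift of hydrogen from a methyl group, cis to the dipole on the far carbon of the vinyl group, to the methylene end of a vinyl azomethine ylide, giving an N-methyl-1-aminodiene.

B: Where do the structures come from?

A: The saddle point and the minima on both sides were optimised at B3LYP-D3(BJ)/def2-SVP in the gas phase. Every other level is a single point on those geometries.

B: Then two questions stay open. How high is the barrier at each level, and how far does each value lie from the one at the geometry's own level?

A: The level is B3LYP-D3(BJ)/def2-SVP in the gas phase, the energies are given in electronic energy and a barrier is counted from the minimum at the reactant end of the path, unless something else is named. As for the barrier, on the geometries optimised at B3LYP-D3(BJ)/def2-SVP, the saddle point's and those of the minima on both sides, the barrier in electronic energy above the minimum at the reactant end of the path in the gas phase comes to 3.1 kcal/mol at B3LYP-D3(BJ)/def2-SVP, 3.7 kcal/mol at B3LYP/6-31G(d), 5.1 kcal/mol at B3LYP-D3(BJ)/def2-TZVP, 5.6 kcal/mol at M06-2X/6-311+G(d,p), 6.0 kcal/mol at M06-2X/def2-TZVP and 6.0 kcal/mol at ωB97M-V/def2-TZVP.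

B: Now the reaction energies. What separates the two minima?

A: The step comes with a -22.8 kcal/mol reaction energy between the minima at the two ends of the path, in electronic energy at B3LYP-D3(BJ)/def2-SVP in the gas phase. Beside it stand a -23.7 kcal/mol reaction energy between the minima at the two ends of the path, in electronic energy at B3LYP/6-31G(d)//B3LYP-D3(BJ)/def2-SVP in the gas phase and a -22.3 kcal/mol reaction energy between the minima at the two ends of the path, in electronic energy at B3LYP-D3(BJ)/def2-TZVP//B3LYP-D3(BJ)/def2-SVP in the gas phase. The next two entries are a -25.3 kcal/mol reaction energy between the minima at the two ends of the path, in electronic energy at M06-2X/6-311+G(d,p)//B3LYP-D3(BJ)/def2-SVP in the gas phase and a -25.3 kcal/mol reaction energy between the minima at the two ends of the path, in electronic energy at M06-2X/def2-TZVP//B3LYP-D3(BJ)/def2-SVP in the gas phase. Then comes a -26.5 kcal/mol reaction energy between the minima at the two ends of the path, in electronic energy at ωB97M-V/def2-TZVP//B3LYP-D3(BJ)/def2-SVP in the gas phase.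

B: Back to the barrier, level by level and in the same order. How far does each one shift against the geometry's own level?

A: Set against B3LYP-D3(BJ)/def2-SVP, B3LYP/6-31G(d)//B3LYP-D3(BJ)/def2-SVP moves the barrier, counted from the minimum at the reactant end of the path, by 0.6 kcal/mol: the two values count as about the same; both barriers are in electronic energy in the gas phase.

B: And the next level?

A: Set against B3LYP-D3(BJ)/def2-SVP, B3LYP-D3(BJ)/def2-TZVP//B3LYP-D3(BJ)/def2-SVP raises the barrier, counted from the minimum at the reactant end of the path, by 2.0 kcal/mol; both barriers are in electronic energy in the gas phase.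

B: What about the next two?

A: Set against B3LYP-D3(BJ)/def2-SVP, M06-2X/6-311+G(d,p)//B3LYP-D3(BJ)/def2-SVP raises the barrier, counted from the minimum at the reactant end of the path, by 2.5 kcal/mol; both barriers are in electronic energy in the gas phase. Then, set against B3LYP-D3(BJ)/def2-SVP, M06-2X/def2-TZVP//B3LYP-D3(BJ)/def2-SVP raises the barrier, counted from the minimum at the reactant end of the path, by 2.9 kcal/mol; both barriers are in electronic energy in the gas phase.

B: And the remaining level?

A: Set against B3LYP-D3(BJ)/def2-SVP, ωB97M-V/def2-TZVP//B3LYP-D3(BJ)/def2-SVP raises the barrier, counted from the minimum at the reactant end of the path, by 2.9 kcal/mol; both barriers are in electronic energy in the gas phase.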